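The question is which bonds change in the rearrangement of this allyl ether and how high its barrier stands. In the reactant `C1CC1[c:11]1[cH:6][cH:12][c:10]([O:5][CH2:4][CH:13]=[CH2:2])[cH:3][cH:8]1` a benzene ring carries two groups: on C10 the oxygen O5 with its allyl group, and on C11, across the ring from C10, a cyclopropyl group. The allyl group runs from the methylene carbon C4 through C13 to the terminal methylene carbon C2, with a double bond between C13 and C2. The ring neighbours of C10 are C12 and C3, each with a hydrogen, and C6 and C8 stand next to C11. The product as drawn is `C1CC1[C:11]1=[CH:6][C@@H:12]([CH2:2][CH:13]=[CH2:4])[C:10](=[O:5])[CH:3]=[CH:8]1`, a ring ketone in which C10 carries the carbonyl oxygen and C12 bears a hydrogen and an allyl group. Read side by side, the two drawings show the allyl group moved: it was held through C4 on O5, and it is now held through C2 on C12, with C4 as its terminal methylene carbon.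

A walk from C12 through C10, O5, C4 and C13 to C2 passes six atoms, and a bond between its two ends closes them into a ring. At the saddle point these atoms form that ring, in the shape of a chair, and the bonds C12-C6, C6-C11 and C8-C3 lie outside it. C12-C2 forms and O5-C4 breaks. C10-O5 rises to a double bond, giving the carbonyl group, C4-C13 rises to a double bond and C13-C2 drops to a single bond. In the ring, C12-C10 and C12-C6 drop to single bonds, and C6-C11 and C8-C3 rise to double bonds. The carbocycle keeps its six carbons, and the cyclopropyl group on C11 keeps all its bonds as drawn.

Energies are electronic, at B3LYP-D3(BJ)/def2-SVP; the barrier is counted from the minimum at the reactant end of the path; each number in a solvent rests on single points at the gas-phase geometries and is set against the gas phase; 0.5 kcal/mol or less counts as about the same. For this rearrangement the calculation finds a barrier of 33.4 kcal/mol in the gas phase. The conductor-like model lowers the barrier by 1.7 kcal/mol in acetonitrile and lowers it by 0.9 kcal/mol in toluene. SMD lowers the barrier by 1.1 kcal/mol in acetonitrile and lowers it by 0.6 kcal/mol in toluene. For acetonitrile SMD leaves the barrier 0.6 kcal/mol above the conductor-like model's, the larger of the two gaps between the models. Charges are IAO charges. The labelled atoms are the ring carbons C3, C6, C8, C10, C11 and C12, the oxygen O5 and the allyl carbons C2, C4 and C13, and the bonds that change at them are C12-C2, which forms, O5-C4, which breaks, and C10-O5, C4-C13, C13-C2, C12-C10, C12-C6, C6-C11 and C8-C3. At the transition state the labelled atoms bear 0.23 e more charge, signs aside, than at the reactant end of the path. Take 100 steps computed alike whose labelled atoms bear over 0.10 e more charge, signs aside, at the transition state: acetonitrile in the conductor-like model lowers the barrier in 64 of them, leaves it about the same in 20 and raises it in 16; this step is among the 64 with the lower barrier; in SMD acetonitrile lowers this step's barrier.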